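`Cl[C:3]#[N+:7][O-:2].CS(=O)(=O)[C:4]#[N:1]`

Chlorine sits on C3 of the nitrile oxide `Cl[C:3]#[N+:7][O-:2]`, and a methanesulfonyl group sits on C4 of the nitrile `CS(=O)(=O)[C:4]#[N:1]`. The reaction as drawn is `Cl[C:3]#[N+:7][O-:2].CS(=O)(=O)[C:4]#[N:1]>>CS(=O)(=O)[c:4]1[o:2][n:7][c:3](Cl)[n:1]1`. The step drawn here, read from left to right, is a 1,3-dipolar cycloaddition of a nitrile oxide to a nitrile.

In the nitrile oxide, the chain of heavy atoms runs from chlorine through C3 and N7 to O2. C3 is triply bonded to N7, N7 bears a formal positive charge, and O2, bonded to N7 alone, bears a formal negative charge. C3 has two neighbours, chlorine and N7. In the nitrile, C4 also has two neighbours: the sulfur of the methanesulfonyl group and N1, to which it is triply bonded. N1 bears no substituent. The sulfur carries two oxygen atoms and a methyl group, and this group passes unchanged from reactant to product, as does the carbon-chlorine bond on C3.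

Two bonds form. C3-N1 joins the carbon end of the nitrile oxide to the nitrogen of the nitrile, and O2-C4 joins the oxygen end of the nitrile oxide to the carbon of the nitrile. C3-N7 drops to a double bond in a Kekulé drawing of the product, and N1-C4 drops to a double bond in the same drawing. N7-O2 is drawn single on both sides of the arrow in that drawing. At the saddle point, the reacting atoms C3, N7, O2, C4 and N1 form a ring of five atoms.

What is new in the product `CS(=O)(=O)[c:4]1[n:1][c:3](Cl)[n:7][o:2]1` is a five-membered ring of two carbon atoms, two nitrogen atoms and one oxygen atom, free of formal charges; C3 now bears chlorine within the ring, and C4 the methanesulfonyl group.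

In this class two molecules meet at the saddle point; level, geometries and harmonic frequencies: B3LYP-D3(BJ)/def2-SVP, gas phase; both barriers count from the separated molecules. Vibrations keep half a quantum each even at absolute zero: the zero-point energy; its change on the way to the saddle point goes into the barrier. This reaction's barrier: 2.7 kcal/mol in electronic energy, 3.6 kcal/mol with zero-point energy; the correction is +0.9 kcal/mol. 56 reactions counted for the class: a median correction of +0.7 kcal/mol, four in five between +0.4 kcal/mol and +1.2 kcal/mol. A margin of 0.5 kcal/mol around the electronic barrier plus 0.7 kcal/mol took in at least four in five of these reactions: keep it for a further reaction. Here: 2.7 kcal/mol plus 0.7 kcal/mol makes 3.4 kcal/mol, against 3.6 kcal/mol computed: 0.2 kcal/mol apart, inside the margin.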